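Notes on one saddle point and the several numbers it can carry. Start with what sits on the reacting atoms in `[CH3:1][OH:7].CCOC(=O)C(C)(C)[CH:6]=[O:4]>>[CH2:1]=[O:7].CCOC(=O)C(C)(C)[CH2:6][OH:4]`. In the small molecule, C1 carries O7 and three hydrogens, H1 among them, and O7 carries H7. In the other molecule, C6 is an aldehyde carbon: it is double-bonded to O4, carries one hydrogen of its own and is joined to a quaternary carbon. That carbon bears two methyl groups and an ethyl ester group. The ester group is drawn alike on both sides.

As drawn, from left to right, this step is an uncatalysed transfer of two hydrogens from an alcohol to a carbonyl group.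

Two bonds form, H1-C6 and H7-O4, and two break, H1-C1 and O7-H7. So H1 moves from C1 to C6, and H7 moves from O7 to O4. C1-O7 rises to a double bond and C6-O4 drops to a single bond.

What do I mean when I write "the barrier" for this step? What is it counted from, and in which kind of energy? How high is the saddle point then, and what becomes of that number when the geometries stay put and only the level of theory changes?

Convention for these notes: barriers are counted from the separated molecules; unless something else is named they are given in electronic energy, in the gas phase, at ωB97M-V/def2-TZVP//B3LYP-D3(BJ)/def2-SVP. On that footing, the step has a barrier of 28.3 kcal/mol in electronic energy above the separated molecules at ωB97M-V/def2-TZVP//B3LYP-D3(BJ)/def2-SVP in the gas phase.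

Now the level of theory, with the same structures throughout. With the saddle point and the minima on both sides kept as optimised at B3LYP-D3(BJ)/def2-SVP, the barrier in electronic energy above the separated molecules in the gas phase comes to 19.6 kcal/mol at B3LYP-D3(BJ)/def2-SVP, 25.1 kcal/mol at B3LYP-D3(BJ)/def2-TZVP, 21.6 kcal/mol at PBE0-D3(BJ)/def2-TZVP, 27.7 kcal/mol at ωB97X-D/6-311+G(d,p) and 28.3 kcal/mol at ωB97M-V/def2-TZVP.

Next, the shifts against the level of the geometries. Taking the basis set alone, going from B3LYP-D3(BJ)/def2-SVP to B3LYP-D3(BJ)/def2-TZVP//B3LYP-D3(BJ)/def2-SVP, in electronic energy in the gas phase, raises the barrier, counted from the separated molecules, by 5.5 kcal/mol. Against the same reference, going from B3LYP-D3(BJ)/def2-SVP to PBE0-D3(BJ)/def2-TZVP//B3LYP-D3(BJ)/def2-SVP, in electronic energy in the gas phase, raises the barrier, counted from the separated molecules, by 2.0 kcal/mol. The third shift I want on record: going from B3LYP-D3(BJ)/def2-SVP to ωB97X-D/6-311+G(d,p)//B3LYP-D3(BJ)/def2-SVP, in electronic energy in the gas phase, raises the barrier, counted from the separated molecules, by 8.1 kcal/mol.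

Where does the step lead, once both hydrogens have moved?

The step has a reaction energy of 5.8 kcal/mol in electronic energy between the minima at the two ends of the path at B3LYP-D3(BJ)/def2-SVP in the gas phase. The path shows a reaction energy of 4.6 kcal/mol in electronic energy between the minima at the two ends of the path at ωB97M-V/def2-TZVP//B3LYP-D3(BJ)/def2-SVP in the gas phase.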